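What does it cost to join these two molecules through one new carbon-carbon bond? Here is the reaction, with the reacting atoms labelled: `c1c(-c2oc(c(n2)CN([CH:5]C(C)C)S(c2ccc(C)cc2)(=O)=O)C)ccc(Cl)c1.[CH2:6]=[CH:7]C#N>>O=S(=O)(N(Cc1nc(oc1C)-c1ccc(cc1)Cl)[C@H:5](C(C)C)[CH2:6][CH:7]C#N)c1ccc(C)cc1`. The drawing shows an attack of a carbon radical on an alkene bearing an acceptor group.

Now read the left side with me. In the substrate, C5 carries one hydrogen, an isopropyl group and a nitrogen, and that nitrogen bears a sulfonyl group and a methylene link to a five-membered ring. In the acrylonitrile, C6 is the methylene end of the double bond, and C7 carries the cyano group. Which bonds change? Look at the right side: C5-C6 forms, and C6-C7 becomes a single bond. Where does the unpaired electron sit on that side? On C7, next to the cyano group. You now have two open questions. How close are C5 and C6 in the transition state? And how far has C6-C7 stretched there?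

You need a scale for that. The double bond of the acrylonitrile gives you C6-C7 at 1.33 Å at the path's start and C6-C7 at 1.49 Å at the product end. The new bond has its own yardstick, C5-C6 at 1.54 Å at the path's product end. Between those pictures stands C5-C6 at 2.30 Å at the saddle point, alongside C6-C7 at 1.36 Å at the saddle point.

So how high is the climb to that structure? A word on the terms before any energy: gas-phase free energy (298 K, 1 atm, Grimme's treatment of low modes) is meant, counted from the partners' complex. The origin of energies and geometries is a neural network potential, OrbMol v2. The computation returns a 6.0 kcal/mol barrier. And where does the step finish? For the step as a whole, you get a reaction energy of -20.9 kcal/mol, from the first minimum to the last. A single conformer and arrangement of the partners was followed, and a lower one is not ruled out. The potential mimics ωB97M-V with def2-TZVPD.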